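`COC(=O)[C:4](C)=[N+:7]=[N-:3].c1ccc(C[C:1]#[CH:2])nc1`

Five atoms make the ring I care about: C4, N7, N3, C2 and C1. I write the reaction down: `COC(=O)[C:4](C)=[N+:7]=[N-:3].c1ccc(C[C:1]#[CH:2])nc1>>COC(=O)[C@:4]1(C)[N:7]=[N:3][CH:2]=[C:1]1Cc1ccccn1`. As drawn, from left to right, this step is a 1,3-dipolar cycloaddition of a diazo compound to an alkyne.

Now I read the left side. C4 carries a methyl group and the ester group, and it is joined to N7. N7 is joined to N3, the end of the diazo unit. N7 bears the formal plus charge and N3 the formal minus charge. On the other partner, C2 is the alkyne end and keeps its hydrogen. C1 is the inner alkyne carbon. A methylene group links C1 to the pyridine ring.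

Now the right side. The ring reads C4, N7, N3, C2, C1 and back to C4, so a five-membered ring closes. Two bonds form: C4-C1 and N3-C2. C4-N7 drops to a single bond. C1-C2 is drawn triple on the left and double on the right. Both formal charges are gone. C4 still carries the methyl group and the ester group. I commit to that reading.

Three things are open for me: where the transition state lies, how high it stands, and how far the bond changes have come there. I fix my yardsticks now. For energies: what follows is electronic energy at B3LYP-D3(BJ)/def2-SVP in the gas phase, with each barrier counted from the complex of the two partners, wherever nothing else is named. Bond orders are Wiberg bond orders in the IAO basis.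

Where does the transition state lie? The transition state comes at 35% of the stretch of the path in which the bonds change.

How high does it stand? The calculation gives a barrier of 23.1 kcal/mol at B3LYP-D3(BJ)/def2-SVP in the gas phase, in electronic energy, above the complex of the two partners. Beside it stands a barrier of 25.6 kcal/mol at ωB97M-V/def2-TZVP//B3LYP-D3(BJ)/def2-SVP in the gas phase, in electronic energy, above the complex of the two partners.

How far have the bond changes come there? Judged by how far the bond changes have come at the transition state, 29% on average (under 40% early, over 60% late), the transition state is early; the per cent of the stretch says where it lies on the way, which is another measure. Along the path the bonds change in one stage.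

I walk on along the path and watch the pair C4 and C1 and the pair N3 and C2. At 52% of the stretch of the path in which the bonds change, the electronic energy at B3LYP-D3(BJ)/def2-SVP in the gas phase is 17.9 kcal/mol above the complex of the two partners, with C4-C1 at 2.11 Å (bond order 0.53), N3-C2 at 1.99 Å (0.57).

I stay with the same two bonds, C4-C1 and N3-C2, and go on towards the right side of the drawing. At 97% of that stretch the energy is -30.7 kcal/mol, with C4-C1 at 1.62 Å (bond order 0.94), N3-C2 at 1.52 Å (1.03).

I note this: the point at 97% of that stretch is not the path's end: its energy stands 9.3 kcal/mol above the minimum at the product end of the path. In the calculation, the step has a reaction energy of -40.0 kcal/mol at B3LYP-D3(BJ)/def2-SVP in the gas phase, in electronic energy, between the minima at the two ends of the path.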